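Look first at what sits on the reacting atoms. In the diene `[CH2:3]=[CH:7][C:5](=[CH2:6])F` a fluorine stands on C5, next to the methylene end C6, and C7 links C5 to the other methylene end, C3. In the partner `[CH2:9]=[C:1](C)[N+](=O)[O-]` C1 bears both a methyl group and a nitro group, and C9 is a plain methylene end. Which bonds must change? C3-C1 forms and C6-C9 forms, closing the cyclohexene ring of `C[C@:1]1([N+](=O)[O-])[CH2:3][CH:7]=[C:5](F)[CH2:6][CH2:9]1`. C7-C5 rises to a double bond, and each of C3-C7, C5-C6 and C1-C9 drops to a single bond. The reacting atoms form a ring of six at the transition state, and its shape is exo.

What would you expect for the energies, given the structures alone? The forecaster reasoned that the nitro group should help the barrier. It thought that the fully substituted carbon being made and the fluorine on the diene should add some cost. For the reaction energy the forecaster reasoned that trading two pi bonds for two sigma bonds should release much energy, and it thought that the ring and the substituted centre should take some of it back.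

Now you need a convention: what follows is electronic energy at ωB97M-V/def2-TZVP on geometries from B3LYP-D3(BJ)/def2-SVP in the gas phase wherever nothing else is named, with each barrier counted from the separated molecules. For this saddle point the calculation finds a barrier in electronic energy above the separated molecules at ωB97M-V/def2-TZVP//B3LYP-D3(BJ)/def2-SVP in the gas phase that comes to 18.4 kcal/mol. The blind forecast of 17.5 kcal/mol for the barrier in electronic energy above the separated molecules at ωB97M-V/def2-TZVP//B3LYP-D3(BJ)/def2-SVP in the gas phase came out 0.9 kcal/mol too low, which counts as a hit. On the energy of the whole step, the blind forecast of -41.0 kcal/mol for the reaction energy in electronic energy between the separate, relaxed molecules of the two sides at ωB97M-V/def2-TZVP//B3LYP-D3(BJ)/def2-SVP in the gas phase came out 8.8 kcal/mol too high.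

Is that the only number you may call the barrier? Walk through the kinds of energy. Zero-point energy is the vibrational energy that a molecule keeps even in its lowest vibrational state. Here going from electronic energy to electronic energy with zero-point energy at B3LYP-D3(BJ)/def2-SVP in the gas phase raises the barrier, counted from the separated molecules, by 1.7 kcal/mol. Next, going from electronic energy to enthalpy at B3LYP-D3(BJ)/def2-SVP in the gas phase moves the barrier, counted from the separated molecules, by 0.9 kcal/mol, which counts as about the same. With free energy you arrive at a barrier in free energy (low modes after Grimme, 1 atm) above the separated molecules at ωB97M-V/def2-TZVP//B3LYP-D3(BJ)/def2-SVP in the gas phase that comes to 33.6 kcal/mol. Changing the standard state leaves you with a barrier in free energy (low modes after Grimme, 1 M) above the separated molecules at ωB97M-V/def2-TZVP//B3LYP-D3(BJ)/def2-SVP in the gas phase that comes to 31.7 kcal/mol.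

And from where do you count? Start at the complex, and you get a barrier in electronic energy above the complex of the two partners at ωB97M-V/def2-TZVP//B3LYP-D3(BJ)/def2-SVP in the gas phase that comes to 20.6 kcal/mol.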